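How high is the barrier for this step, and how much does that number depend on the level of theory?

Start with the drawing, `COC[N:7]=[N+:3]=[N-:2].CCC(=O)[C:5](C)=[CH2:6]>>CCC(=O)[C@:5]1(C)[N:7](COC)[N:3]=[N:2][CH2:6]1`, and look at what sits on the reacting atoms. In the left-hand molecule, N7 carries a methoxymethyl group, N3 is the middle nitrogen of the chain and N2 is its bare end. In the other molecule, C5 carries a methyl group and a carbonyl group with an ethyl group on it, while C6 is a methylene end. On the right, N7 is joined to C5 and N2 to C6, so a five-membered ring closes. The new bonds are N7-C5 and N2-C6, and both N7-N3 and C5-C6 drop to a single bond.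

The step drawn here, read from left to right, is a 1,3-dipolar cycloaddition of an azide to an alkene.

The saddle point and the minima on both sides were optimised at B3LYP-D3(BJ)/def2-SVP, and every other level here is a single point on those structures. At the saddle point, the reacting atoms form a ring of five atoms. What barrier belongs to these structures, and what do the other levels give for them? How far does each value lie from the one at the geometry's own level?

The setting, unless another is named: electronic energy, B3LYP-D3(BJ)/def2-SVP, the gas phase, with a barrier measured from the separated molecules. The starting value is a barrier of 10.7 kcal/mol in electronic energy above the separated molecules at B3LYP-D3(BJ)/def2-SVP in the gas phase. A change of basis set yields a barrier of 10.0 kcal/mol in electronic energy above the separated molecules at B3LYP-D3(BJ)/6-31G(d)//B3LYP-D3(BJ)/def2-SVP in the gas phase. Staying with that basis set, the next single point yields a barrier of 14.8 kcal/mol in electronic energy above the separated molecules at M06-2X/6-31G(d)//B3LYP-D3(BJ)/def2-SVP in the gas phase. Back on the basis set of the geometry, the calculation arrives at a barrier of 14.3 kcal/mol in electronic energy above the separated molecules at ωB97X-D/def2-SVP//B3LYP-D3(BJ)/def2-SVP in the gas phase. The last single point yields a barrier of 17.4 kcal/mol in electronic energy above the separated molecules at ωB97M-V/def2-TZVP//B3LYP-D3(BJ)/def2-SVP in the gas phase.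

What about the product side of the step? The starting value there is a reaction energy that comes to -27.4 kcal/mol in electronic energy between the separate, relaxed molecules of the two sides at B3LYP-D3(BJ)/def2-SVP in the gas phase. The same order of levels continues with a reaction energy that comes to -27.6 kcal/mol in electronic energy between the separate, relaxed molecules of the two sides at B3LYP-D3(BJ)/6-31G(d)//B3LYP-D3(BJ)/def2-SVP in the gas phase. Next stands a reaction energy that comes to -33.5 kcal/mol in electronic energy between the separate, relaxed molecules of the two sides at M06-2X/6-31G(d)//B3LYP-D3(BJ)/def2-SVP in the gas phase. The fourth value is a reaction energy that comes to -34.4 kcal/mol in electronic energy between the separate, relaxed molecules of the two sides at ωB97X-D/def2-SVP//B3LYP-D3(BJ)/def2-SVP in the gas phase. The last is a reaction energy that comes to -29.5 kcal/mol in electronic energy between the separate, relaxed molecules of the two sides at ωB97M-V/def2-TZVP//B3LYP-D3(BJ)/def2-SVP in the gas phase.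

Now return to the barrier and set each single point against the geometry's own level. From B3LYP-D3(BJ)/def2-SVP to B3LYP-D3(BJ)/6-31G(d)//B3LYP-D3(BJ)/def2-SVP the barrier, counted from the separated molecules, moves by 0.7 kcal/mol: the two values count as about the same; both barriers are in electronic energy in the gas phase. Next, from B3LYP-D3(BJ)/def2-SVP to M06-2X/6-31G(d)//B3LYP-D3(BJ)/def2-SVP the barrier, counted from the separated molecules, rises by 4.1 kcal/mol; both barriers are in electronic energy in the gas phase. Then, from B3LYP-D3(BJ)/def2-SVP to ωB97X-D/def2-SVP//B3LYP-D3(BJ)/def2-SVP the barrier, counted from the separated molecules, rises by 3.6 kcal/mol; both barriers are in electronic energy in the gas phase. Finally, from B3LYP-D3(BJ)/def2-SVP to ωB97M-V/def2-TZVP//B3LYP-D3(BJ)/def2-SVP the barrier, counted from the separated molecules, rises by 6.7 kcal/mol; both barriers are in electronic energy in the gas phase.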